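Student: What can I read off the structures of this step, and where does its barrier stand within its class?

Tutor: Here is the step, and the groups on its reacting atoms can be read straight off it: `C=CC[N+:6](=[CH2:3])[O-:2].CC(=O)[C:4]#[CH:7]>>C=CC[N:6]1[CH2:3][CH:7]=[C:4](C(C)=O)[O:2]1`. As drawn, from left to right, this step is a 1,3-dipolar cycloaddition of a nitrone to an alkyne. The nitrone `C=CC[N+:6](=[CH2:3])[O-:2]` brings a chain of three reacting atoms: O2, N6 and C3. N6 stands in the middle, with a formal positive charge and the allyl group as its third substituent. O2 bears a formal negative charge and is bonded to N6 alone. C3 is a methylene end with two hydrogens, double-bonded to N6. The alkyne `[CH:7]#[C:4]C(C)=O` brings C4 and C7, joined by a triple bond. C4 bears the acetyl group, so a carbonyl stands right next to it. C7 is the terminal carbon and bears one hydrogen.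

Now pair the ends of the two molecules. C3-C7 is a new bond and O2-C4 is a new bond, so two bonds form. C3-N6 drops to a single bond. C7-C4 drops to a double bond. N6 and O2 stay joined by the bond drawn between them on both sides, and neither the alkene of the allyl group nor the carbonyl of the acetyl group takes part as drawn. The product `C=CC[N:6]1[CH2:3][CH:7]=[C:4](C(C)=O)[O:2]1` carries no formal charges and holds a new five-membered ring of N6, C3, C7, C4 and O2. In it, N6 bears the allyl group, C3 its two hydrogens, C7 its one hydrogen, and C4 the acetyl group and O2.

Barriers from the complex of the two partners, in electronic energy, in the gas phase, on geometries optimised at B3LYP-D3(BJ)/def2-SVP. A complex of the two molecules lies 10.3 kcal/mol below them at B3LYP-D3(BJ)/def2-SVP, and the saddle point 0.4 kcal/mol below them: counted from the separated molecules the barrier would be negative, so the barriers here count from the complex. The depth of the complex is no sharp number here: in a double-zeta basis close partners borrow each other's basis functions, and that lowers both the complex and the transition state by a few kcal/mol against the separated molecules. 9.9 kcal/mol at B3LYP-D3(BJ)/def2-SVP, 14.6 kcal/mol at ωB97M-V/def2-TZVP: this step's barrier moves by +4.7 kcal/mol between the two. Over 230 steps of the class, computed alike, that change has a median of +2.4 kcal/mol; its middle eight tenths run from +0.8 kcal/mol to +3.4 kcal/mol: this step lies over the upper end of that span. What to allow for on a next step of this class computed alike: 1.6 kcal/mol around the barrier at B3LYP-D3(BJ)/def2-SVP with the class's median added, as in eight of ten or more of these steps. For this step the sum is 12.3 kcal/mol and the barrier at ωB97M-V/def2-TZVP 14.6 kcal/mol: 2.3 kcal/mol apart, outside the allowance; taken as it is, the barrier at B3LYP-D3(BJ)/def2-SVP misses that at ωB97M-V/def2-TZVP by 4.7 kcal/mol; this step is itself among the 230 steps counted.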